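`C[C:6](C/[N:2]=[CH:9]/N)=[C:5]=O`

The bonds to look at are C9-C5, C6-N2, C6-C5 and C9-N2, in the reaction `C[C:6](C/[N:2]=[CH:9]/N)=[C:5]=O>>C[C@:6]12C[N:2]1[C@H:9](N)[C:5]2=O`. Sorted by what happens to the bonds, this step stands with steps that start from one molecule, from a public data set, recomputed alike, in which likewise a carbon-carbon bond forms, a carbon-nitrogen bond forms, a carbon-carbon double bond becomes a single bond and a carbon-nitrogen double bond becomes a single bond. In the steps of one class the same bonds change and the same ones share an atom; the members have at most 9 non-hydrogen atoms.

What is the starting molecule? It is one open chain with a ketene at one end and an amidine unit at the other. C5 is the central carbon of the ketene and carries the oxygen. C6, its other carbon, bears a methyl group and a methylene group. That methylene group leads to N2, which is double-bonded to C9. C9 bears one hydrogen and an amino group.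

Which atoms of the chain become joined? C9-C5 forms, linking the amidine carbon to the central ketene carbon. C6-N2 forms, linking the nitrogen to the substituted ketene carbon. C6-C5 drops to a single bond, and C9-N2 drops to a single bond.

What is new in the product? It is a fused bicycle. N2, C6 and the methylene carbon make a three-membered ring, C5, C6, N2 and C9 make a four-membered ring, and the two rings share C6-N2. N2 is now bonded to three ring atoms, C5 is a ketone carbon between C6 and C9, and C6 and C9 are drawn as stereocentres.

Gas phase, electronic energies, barriers from the minimum at the reactant end of the path; the geometries come from B3LYP-D3(BJ)/def2-SVP.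

At B3LYP/def2-SVP this step's barrier is 45.1 kcal/mol, at B3LYP-D3(BJ)/def2-SVP 43.7 kcal/mol: a move by -1.4 kcal/mol. Of its class 91 steps are computed alike: for them that move has a median of -0.4 kcal/mol, and eight of ten lie between -1.6 kcal/mol and +0.5 kcal/mol: this step lies inside that span. A small median move, -0.4 kcal/mol: the allowance is what to mind; for a next step computed alike expect the barrier at B3LYP-D3(BJ)/def2-SVP within 1.2 kcal/mol of its barrier at B3LYP/def2-SVP plus the class's median: in the class itself that held for eight of ten or more of the steps. With nothing added this step's barriers at B3LYP/def2-SVP and at B3LYP-D3(BJ)/def2-SVP lie 1.4 kcal/mol apart; adding the median gives 44.7 kcal/mol and leaves 1.0 kcal/mol: within the allowance. This step is itself among the 91 steps counted.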